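`N#Cc1ccc([C:1]2=[C:3](C(F)(F)F)[CH2:4][O:2][C:9](=O)[CH2:7]2)cc1>>N#Cc1ccc([C:1]([C:3](C(F)(F)F)=[CH2:4])=[CH2:7])cc1.O=[C:9]=[O:2]`

`O=[C:9]1[CH2:7][C:1](Br)=[C:3](C(F)(F)F)[CH2:4][O:2]1>>O=[C:9]=[O:2].FC(F)(F)[C:3]([C:1](Br)=[CH2:7])=[CH2:4]`

Read from left to right, both reactions drawn here are of one class: each is a retro-hetero-Diels-Alder loss of carbon dioxide from a 3,6-dihydro-2-pyranone to a diene.

The single change between the two structures stands on C1: the 4-cyanophenyl member carries there a benzene ring, joined through the carbon para to its cyano group, and the bromo member carries a bromine atom. Everything else in the two reactants is alike. Each reactant is built on a six-membered ring with one oxygen in the ring and a carbonyl group beside that oxygen. Read around the ring, C1 is double-bonded to C3, C3 is bonded to the methylene carbon C4, C4 to O2, O2 to the carbonyl carbon C9, C9 to the methylene carbon C7, and C7 back to C1. C3 bears a trifluoromethyl group in both members. As drawn, two bonds break in each reaction, C7-C9 and C4-O2, and no bond forms between atoms that were apart. C7-C1 rises to a double bond, C3-C4 rises to a double bond, O2-C9 rises to a double bond, and C1-C3 drops to a single bond. The varied group is attached to neither end of a breaking bond: its atom C1 is bonded to C7, one end of C7-C9. The cyano group of the 4-cyanophenyl member lies across the benzene ring from C1. Each reaction gives two products: carbon dioxide, made of C9, O2 and the carbonyl oxygen, and an open-chain diene that keeps the varied group on C1 and the trifluoromethyl group on C3.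

Two barriers that lie 1.0 kcal/mol or less apart count as too close to call; both members' barriers are counted from the reactant at its lowest located minimum; each structure is optimised at B3LYP-D3(BJ)/def2-SVP, and the harmonic frequencies are computed on it at the same level; every barrier below is computed at B3LYP-D3(BJ)/def2-SVP in the gas phase; a free energy here means 298.15 K and an ideal gas at 1 atm for every molecule.

The 4-cyanophenyl member comes to a barrier of 38.4 kcal/mol in electronic energy, the bromo member to one of 40.3 kcal/mol; the gap is 1.9 kcal/mol, and the lower barrier is the 4-cyanophenyl member's.

In free energy the calculation gives 36.3 kcal/mol for the 4-cyanophenyl member and 39.0 kcal/mol for the bromo member: the two lie 2.7 kcal/mol apart, and the 4-cyanophenyl member has the lower barrier.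

Between electronic energy and free energy the two barriers move by -2.1 kcal/mol (the 4-cyanophenyl member) and -1.3 kcal/mol (the bromo member); with its sign, as the bromo member's barrier less the 4-cyanophenyl member's, the gap reads +1.9 kcal/mol and then +2.7 kcal/mol: a move of 0.8 kcal/mol.

With 387 pairs of 306 reactions of this class counted, by size, the median move is 2.1 kcal/mol for a barrier and 0.5 kcal/mol for a gap, and eight gaps of ten move by 1.1 kcal/mol or less; among the 267 pairs with a called gap in electronic energy the order is the same in free energy for 242, the other way round for 1 and too close to call for 24; this pair is among those counted.

When a further pair of the class is taken up, the gap in free energy is usually found within 1.1 kcal/mol of the gap in electronic energy; the barriers themselves move at least twice as far: 2.1 kcal/mol in the median against 0.5 kcal/mol; how true the harmonic treatment is lies outside these numbers.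

Here the gap moves by 0.8 kcal/mol and so lies within the 1.1 kcal/mol that eight of ten keep; the pair's order holds: the 4-cyanophenyl member has the lower barrier in electronic energy and in free energy.

How often such an estimate holds was counted on some computed cases of the class; for further cases it may hold less often.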